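Note to self, start from the drawing: `COC(=O)[C@:6]12[C@H]([N+](=O)[O-])[C@H](C)[C@H:9]([CH:5]=[CH:7]1)[O:1][C:2]2=O>>COC(=O)[C:6]1=[CH:7][CH:5]=[CH:9][C@@H](C)[C@H]1[N+](=O)[O-].O=[C:2]=[O:1]`. C6 carries a methyl ester group and has a ring carbon bearing the nitro group as its neighbour; C9 carries one hydrogen and has a ring carbon bearing a methyl group as its neighbour. As drawn, from left to right, this step is a retro-Diels-Alder loss of carbon dioxide from the bicyclic adduct of a 2-pyrone and an alkene.

The left side is a single molecule, `COC(=O)[C@:6]12[CH:7]=[CH:5][C@H:9]([O:1][C:2]1=O)[C@@H](C)[C@H]2[N+](=O)[O-]`. C6 and C9 are its bridgeheads, and three bridges of two atoms each join them. One bridge is C7 and C5, linked by a double bond. One is C2 and O1, the lactone link, with C2 also bearing a carbonyl oxygen and bonded to C6, while O1 is bonded to C9. The third is the pair of carbons with the nitro and methyl groups. Any two bridges, with C6 and C9, make a six-membered ring.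

The right side is two molecules. One is `COC(=O)[C:6]1=[CH:7][CH:5]=[CH:9][C@@H](C)[C@H]1[N+](=O)[O-]`, a cyclohexadiene ring made of C6, C7, C5, C9 and the two carbons with the nitro and methyl groups. The other is `O=[C:2]=[O:1]`, which holds C2, O1 and the carbonyl oxygen.

Two bonds break, C6-C2 and C9-O1, and no bond forms between atoms that were apart. C6-C7 rises to a double bond. C5-C9 rises to a double bond. O1-C2 rises to a double bond. C7-C5 drops to a single bond. The ester group now stands on a doubly bonded ring carbon, C6.

The geometries come from B3LYP-D3(BJ)/def2-SVP and stay the same at both levels; the comparison is of electronic energies in the gas phase; reaction energies are differences between the separate, relaxed molecules of the two sides. For this step the calculation gives a reaction energy of -9.2 kcal/mol at B3LYP-D3(BJ)/def2-SVP and of -17.1 kcal/mol at B3LYP-D3(BJ)/def2-TZVP; the shift is -7.9 kcal/mol. Over 384 counted steps of this class, the shift has a median of -6.7 kcal/mol, eight of ten from -7.5 kcal/mol to -6.2 kcal/mol; this step, one of those counted, lies under that span. Given a further step of the class, the estimate of the reaction energy at B3LYP-D3(BJ)/def2-TZVP is the value at B3LYP-D3(BJ)/def2-SVP less 6.7 kcal/mol, give or take 0.8 kcal/mol (how far the span above reaches from its median); that margin is on the change of level alone. For this step the rule yields -9.2 kcal/mol less 6.7 kcal/mol, that is -15.9 kcal/mol, against -17.1 kcal/mol at B3LYP-D3(BJ)/def2-TZVP, 1.2 kcal/mol away, outside the margin. For steps of this kind the more reliable ωB97M-V/def2-TZVP puts the reaction energy about 8 kcal/mol higher than B3LYP-D3(BJ)/def2-TZVP does, which would make it about -9 kcal/mol for this step.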